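In `CC[C:4](/[CH:5]=[CH:6]/CCC[CH:3]=[CH2:7])=[CH2:1]>>CC[C:4]1=[CH:5][C@@H:6]2CCC[C@H:3]2[CH2:7][CH2:1]1` the bonds to be made are C6-C3 and C1-C7, and no bond is drawn as broken outright. C4-C1 drops to a single bond, C6-C5 drops to a single bond, C3-C7 drops to a single bond, and C5-C4 rises to a double bond.

Which atoms meet, and what ties them together beforehand? In the reactant, C4-C1 and C6-C5 are two double bonds joined through C5-C4, and C3-C7 is a third double bond at the other end of the chain. C1 and C7 are both methylene ends. Three methylene groups link C6 to C3, and an ethyl group stands on C4. The product holds a six-membered ring fused to a five-membered ring.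

The step drawn here, read from left to right, is an intramolecular Diels-Alder reaction.

Where do the structures come from? The saddle point and the minima on both sides were optimised at B3LYP-D3(BJ)/def2-SVP in gas phase, and at that saddle point the ring fusion is trans. Every other level here is a single point on those geometries.

How high is the barrier at the geometry's own level, and what energy belongs to the step as a whole? What follows is electronic energy at B3LYP-D3(BJ)/def2-SVP in the gas phase, with each barrier counted from the reactant at its lowest located minimum, wherever nothing else is named. The climb from the open chain to the saddle point comes out as a barrier of 24.0 kcal/mol at B3LYP-D3(BJ)/def2-SVP in the gas phase, in electronic energy, above the reactant at its lowest located minimum. For the step as a whole the calculation has a -33.3 kcal/mol reaction energy at B3LYP-D3(BJ)/def2-SVP in the gas phase, in electronic energy, between the reactant and the product, each at its lowest located minimum.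

What comes of a new basis set alone? The next single point keeps the functional and takes another basis set. Here the step has a barrier of 23.9 kcal/mol at B3LYP-D3(BJ)/6-31G(d)//B3LYP-D3(BJ)/def2-SVP in the gas phase, in electronic energy, above the reactant at its lowest located minimum. Beside it stands a -33.0 kcal/mol reaction energy at B3LYP-D3(BJ)/6-31G(d)//B3LYP-D3(BJ)/def2-SVP in the gas phase, in electronic energy, between the reactant and the product, each at its lowest located minimum. In electronic energy in the gas phase, the change from B3LYP-D3(BJ)/def2-SVP to B3LYP-D3(BJ)/6-31G(d)//B3LYP-D3(BJ)/def2-SVP moves the barrier, counted from the reactant at its lowest located minimum, by 0.1 kcal/mol: the two values count as about the same.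

What comes of a level that differs in both functional and basis set? One such single point yields a barrier of 23.4 kcal/mol at PBE0-D3(BJ)/def2-TZVP//B3LYP-D3(BJ)/def2-SVP in the gas phase, in electronic energy, above the reactant at its lowest located minimum. With it goes a -39.2 kcal/mol reaction energy at PBE0-D3(BJ)/def2-TZVP//B3LYP-D3(BJ)/def2-SVP in the gas phase, in electronic energy, between the reactant and the product, each at its lowest located minimum. In electronic energy in the gas phase, the change from B3LYP-D3(BJ)/def2-SVP to PBE0-D3(BJ)/def2-TZVP//B3LYP-D3(BJ)/def2-SVP moves the barrier, counted from the reactant at its lowest located minimum, by 0.6 kcal/mol: the two values count as about the same.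

And a further level of that kind? The next single point brings a barrier of 27.9 kcal/mol at M06-2X/6-311+G(d,p)//B3LYP-D3(BJ)/def2-SVP in the gas phase, in electronic energy, above the reactant at its lowest located minimum. The whole step there carries a -34.3 kcal/mol reaction energy at M06-2X/6-311+G(d,p)//B3LYP-D3(BJ)/def2-SVP in the gas phase, in electronic energy, between the reactant and the product, each at its lowest located minimum. In electronic energy in the gas phase, the change from B3LYP-D3(BJ)/def2-SVP to M06-2X/6-311+G(d,p)//B3LYP-D3(BJ)/def2-SVP raises the barrier, counted from the reactant at its lowest located minimum, by 3.9 kcal/mol.

One level remains, and it shares its basis set with the level of the geometry. What does it give? The saddle point now stands at a barrier of 27.6 kcal/mol at ωB97X-D/def2-SVP//B3LYP-D3(BJ)/def2-SVP in the gas phase, in electronic energy, above the reactant at its lowest located minimum. The step as a whole has a -41.5 kcal/mol reaction energy at ωB97X-D/def2-SVP//B3LYP-D3(BJ)/def2-SVP in the gas phase, in electronic energy, between the reactant and the product, each at its lowest located minimum. In electronic energy in the gas phase, the change from B3LYP-D3(BJ)/def2-SVP to ωB97X-D/def2-SVP//B3LYP-D3(BJ)/def2-SVP raises the barrier, counted from the reactant at its lowest located minimum, by 3.6 kcal/mol.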